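Notes to self on this step: `Clc1cc(ccc1)[C@@]1(C(N(C[C:5]#[CH:8])C(=O)N1)=O)CCCCCCC.[N+:9](=[N:4]c1ccc(cc1)OC)=[N-:1]>>C(CCCCC[C@]1(C(=O)N(C(=O)N1)C[c:5]1[cH:8][n:4]([n:9][n:1]1)-c1ccc(cc1)OC)c1cc(Cl)ccc1)C`.

On seeing these structures the forecaster judged that the alkyne was essentially unactivated. The forecaster had the drawings, the bonds that change, the method and what was asked, and no number. This is a cycloaddition of an azide to a terminal alkyne that gives the 1,4-triazole.

The forecaster reasoned that the hydantoin ring would offer only a mild inductive pull from behind its methylene spacer. It expected no conjugation between that ring and the triple bond. The forecaster thought the methoxy group would make the azide slightly richer in electrons, and it thought this would do little for such an alkyne. The forecaster reasoned that the main cost would be the distortion needed to bend the azide and the alkyne. It expected early orbital interaction to repay that cost only in part. It expected the conjugation of the aryl azide to be partly lost as well. The forecaster argued that contacts between the two partners should weaken in the reactive orientation, and that this would add to the barrier. It reasoned that the method would tend to give fairly low barriers for this kind of step. The forecaster concluded with a single figure for the barrier.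

The forecaster pictured a mildly asynchronous transition state. The forecaster reasoned that an unhindered N1 with a large orbital coefficient should approach C5 closely. It reasoned that N4 would have to rehybridise and bend its aryl group away. It expected C8-N4 to be the longer of the two forming bonds for that reason.

Now the calculation. Reading the drawing, C8-N4 and C5-N1 are the new bonds, and they close the triazole ring. In the product N4 carries the anisyl ring and C5 carries the methylene group.

Structures and energies were taken from OrbMol v2, a neural network potential. The potential was trained to match ωB97M-V with def2-TZVPD. Geometries and energies both include a correction from a small network taught on similar steps at the potential's target DFT level. For these notes, gas-phase electronic energy is meant, measured from the complex of both partners.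

Energy comes up here: the computation finds a 27.4 kcal/mol barrier. The blind guess of 22.0 kcal/mol for the barrier came out 5.4 kcal/mol too low. For the whole step there is an energy change of -64.3 kcal/mol between the minima at either end. A single arrangement and conformer of the partners was followed, and a lower one is not ruled out.

Next, the bonds. GFN2-xTB provided charges and Wiberg bond orders. The forming bonds show a C8-N4 bond order of 0.27 at the saddle and a C5-N1 bond order of 0.27. The alkyne carbons and the azide chain have a C8-C5 bond order of 2.58, an N4-N9 bond order of 1.43 and an N9-N1 bond order of 2.09.

On the product side the triazole has C8-N4 of length 1.35 Å in the path's last minimum and a C5-N1 distance of 1.36 Å at the path's end. For the forming bonds, the computed structure shows C8-N4 at 2.10 Å in the transition structure. The forecast of 2.20 Å for C8-N4 turned out 0.10 Å too long. The other forming bond shows a C5-N1 distance of 2.16 Å at the saddle point. The forecast of 2.13 Å for C5-N1 ended up 0.03 Å too short. The guess that C8-N4 would be the longer of the two forming bonds did not hold.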